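Which bonds change in the step `CC(C)(C)[S@:1](=[O:5])[S:3][CH2:2]c1ccco1>>CC(C)(C)[S:1][OH:5].c1coc([CH:2]=[S:3])c1`, and what does each molecule carry at its reacting atoms?

As drawn, from left to right, this step is a syn elimination of a thiosulfinate over five centres, giving a thiocarbonyl compound and a sulfenic acid.

The bond to be made is H2-O5, and the bonds to be broken are H2-C2 and S3-S1. In addition, C2-S3 rises to a double bond and S1-O5 drops to a single bond. The reactant `CC(C)(C)[S@:1](=[O:5])[S:3][CH2:2]c1ccco1` is a thiosulfinate with a stereocentre at S1, drawn with a fixed configuration: S1 carries a tert-butyl group, O5 by a double bond, and S3. S3 is a divalent sulfur between S1 and C2. C2 is a methylene carbon with H2, a second hydrogen, S3 and a furan ring, joined at the ring carbon next to the ring oxygen. H2, O5, S1, S3 and C2 are the five centres of the elimination. On the product side stand two molecules. The sulfenic acid `CC(C)(C)[S:1][OH:5]` has S1 with the tert-butyl group and O5, and O5 with the former H2, a hydroxyl group on sulfur. The thiocarbonyl compound `[S:3]=[CH:2]c1ccco1` has C2 with one hydrogen, the furan ring and S3, and S3 is a terminal sulfur. As drawn, S1 is no stereocentre on the product side. No formal charge appears on either side.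

Each reaction energy is taken between the separate, relaxed molecules of the two sides; both levels are run on one set of geometries, from B3LYP-D3(BJ)/def2-SVP; electronic energies in the gas phase are used throughout. This step's reaction energy is 15.2 kcal/mol at M06-2X/def2-TZVP and 17.3 kcal/mol at ωB97M-V/def2-TZVP: the reaction energy shifts by +2.1 kcal/mol. For this class (96 counted steps), the shift has its median at +1.5 kcal/mol; +0.9 kcal/mol to +2.0 kcal/mol holds eight of ten; this step is among those counted and lies over that span. For a further step in this class, the estimate of the reaction energy at ωB97M-V/def2-TZVP is the value at M06-2X/def2-TZVP plus 1.5 kcal/mol, with a margin of 0.6 kcal/mol, that span's farthest reach from its median; it is the shift's spread that the margin measures: how near either level comes to the true value is another matter. This step by the rule: 15.2 kcal/mol plus 1.5 kcal/mol comes to 16.7 kcal/mol; the calculation at ωB97M-V/def2-TZVP has 17.3 kcal/mol, 0.6 kcal/mol away, inside the margin; the rule aside, 2.1 kcal/mol separates the value at M06-2X/def2-TZVP from the value at ωB97M-V/def2-TZVP; a step beyond the span's end nearer the median can still lie inside the margin, which is the span's longer side.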